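In the ketene `C[C:8](=[O:3])[C:4](c1ccccn1)=[C:10]=[O:6]`, C4 carries a pyridine ring, joined through the ring carbon next to the ring nitrogen. C4 stands between two carbons: C10, the ketene carbon, which bears O6, and C8, the carbonyl carbon of an acetyl group, which bears O3 and a methyl group. The alkyne `CO[C:5]#[CH:1]` carries a methoxy group on C5 and a hydrogen on C1. The product is `CO[c:5]1[c:10](=[O:6])[c:4](-c2ccccn2)[c:8](C)[o:3][cH:1]1`.

Which atoms of the two molecules end up joined? In the product, O3 is bonded to C1 and C10 is bonded to C5, so two bonds form between the molecules: O3-C1 and C10-C5.

What do these two bonds close? The new ring of the product has six atoms: five carbons and one oxygen. Going round it from O3, the atoms are C1, C5, C10, C4 and C8. Four of the ring atoms come from the ketene and two from the alkyne. O6 stands outside the ring as the carbonyl oxygen on C10. The methoxy group stays on C5, the hydrogen on C1, the pyridine ring on C4 and the methyl group on C8.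

What becomes of the bonds already present? C8 carries a double bond to O3 in the ketene, and in the product O3-C8 drops to a single bond. C4-C10 drops to a single bond. C8-C4 rises to a double bond. C1-C5, a triple bond in the alkyne, is a double bond in the ring. No atom is lost: the product has every atom of both starting molecules.

And C10 itself? In the ketene it has double bonds to C4 and to O6; in the product it has a double bond to O6 and single bonds to C4 and C5.

No structure was relaxed in a solvent: each number there rests on single points at the gas-phase geometries and is set against the gas phase; energies are electronic, at B3LYP-D3(BJ)/def2-SVP, the barrier counted from the complex of the two partners; 0.5 kcal/mol or less counts as about the same.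

The calculation gives this step a barrier of 24.1 kcal/mol in the gas phase.

With the conductor-like model, acetonitrile raises the barrier by 1.2 kcal/mol; toluene raises it by 0.7 kcal/mol.

With SMD, acetonitrile raises the barrier by 0.6 kcal/mol; toluene lowers it by 0.2 kcal/mol: the second counts as about the same as in the gas phase.

Between the conductor-like model and SMD the barrier differs most for toluene: by 0.9 kcal/mol, SMD's being the lower.

The charges are IAO charges.

As drawn, the labelled atoms are O3, C8, C4, C10 and O6 of the ketene and C1 and C5 of the alkyne; at them O3-C1 and C10-C5 form, O3-C8 and C4-C10 drop to a single bond, C8-C4 rises to a double bond and C1-C5 is a double bond in the ring.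

Signs aside, the labelled atoms bear 0.28 e less charge at the transition state than at the reactant end of the path.

Take 100 steps computed alike whose labelled atoms bear over 0.10 e less charge, signs aside, at the transition state: acetonitrile in the conductor-like model lowers the barrier in 31 of them, leaves it about the same in 35 and raises it in 34; this step is among the 34 with the higher barrier; in SMD acetonitrile raises this step's barrier.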